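In the reaction `CC[C:9](C)=[N+:2]=[N-:1].c1csc([C:5]#[CH:7])c1>>CC[C@@:9]1(C)[N:2]=[N:1][CH:7]=[C:5]1c1cccs1`, a methyl group and an ethyl group sit on the diazo carbon C9, and a thiophene ring sits on the alkyne carbon C5. The step drawn here, read from left to right, is a 1,3-dipolar cycloaddition of a diazo compound to an alkyne. The diazo partner `CC[C:9](C)=[N+:2]=[N-:1]` contains a chain of three atoms: C9, N2 and N1. C9 carries no hydrogen; its neighbours are the methyl carbon, the methylene carbon of the ethyl group and N2. N2, the central atom of the chain, is drawn with a positive formal charge and a double bond to each side. N1, the terminal atom, is drawn with a negative formal charge and has no other neighbour. The alkyne `c1csc([C:5]#[CH:7])c1` has its triple bond between C5 and C7. C5 is the internal alkyne carbon, joined to the thiophene ring at a ring carbon next to sulfur. C7 is the terminal alkyne carbon and bears the one alkyne hydrogen. The two ends of the three-atom chain meet the two alkyne carbons. The new bond C9-C5 forms between the diazo carbon and the alkyne carbon bearing the thiophene ring, and the new bond N1-C7 forms between the terminal nitrogen and the alkyne carbon bearing hydrogen. In the same step, C9-N2 drops to a single bond and C5-C7 drops to a double bond. The bonds that change all lie outside the methyl group, the ethyl group and the thiophene ring. The product `CC[C@@:9]1(C)[N:2]=[N:1][CH:7]=[C:5]1c1cccs1` holds a new five-membered ring of C9, N2, N1, C7 and C5, and it carries neither formal charge. C9 now bears the methyl group, the ethyl group, N2 and C5, and it is drawn with one defined configuration. Counted from the separated molecules: electronic energies, gas phase, geometries from B3LYP-D3(BJ)/def2-SVP throughout. +2.9 kcal/mol: by so much this step's barrier moves from B3LYP-D3(BJ)/def2-SVP, 7.1 kcal/mol, to B3LYP-D3(BJ)/def2-TZVP, 10.0 kcal/mol. The class's own record, 226 steps computed alike: a median move of +2.8 kcal/mol, eight of ten from +1.8 kcal/mol to +4.6 kcal/mol: this step lies inside that span. For a next step of this class computed alike: add the class's median to the barrier at B3LYP-D3(BJ)/def2-SVP and allow for 1.8 kcal/mol: so near the sum came to the barrier at B3LYP-D3(BJ)/def2-TZVP in eight of ten or more of these steps. Tried on this step: 9.9 kcal/mol expected, 10.0 kcal/mol found at B3LYP-D3(BJ)/def2-TZVP: off by 0.1 kcal/mol, inside the allowance.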